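`C[CH:5]([CH:1]=O)[C:4](O)=[C:2]=N`

Let us write down the bonds that have to change. C2-C1 forms and C1-C5 breaks. In words, the formyl carbon C1 leaves C5 and ends up on C2. Here is the labelled reaction on the board: `C[CH:5]([CH:1]=O)[C:4](O)=[C:2]=N>>[H]/N=[C:2]([CH:1]=O)/[C:4](O)=[CH:5]/C`.

We read the reactant `C[CH:5]([CH:1]=O)[C:4](O)=[C:2]=N` atom by atom. C5 carries a methyl group, a hydrogen and the formyl group, and it is joined to C4. C4 bears the hydroxyl group and is drawn with a double bond to C2, which is itself doubly bonded to nitrogen. In the product `[H]/N=[C:2]([CH:1]=O)/[C:4](O)=[CH:5]/C` the formyl group sits on C2. As drawn, C4-C5 rises to a double bond. C4-C2 drops to a single bond. The nitrogen keeps its hydrogen and its double bond to C2.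

Which atoms take part at the saddle point? C1, C5, C4 and C2, and there the reacting atoms form a ring of four atoms, with C1 passing from one end of the three-carbon chain to the other.

How high is the barrier for such a migration, and how does the number depend on the level that we name with it? Before any energy goes on the board we fix our convention: energies are given in electronic energy at B3LYP-D3(BJ)/def2-SVP in the gas phase, unless something else is named, and a barrier is counted from the minimum at the reactant end of the path.

The geometries were optimised at B3LYP-D3(BJ)/def2-SVP, and for the climb to the saddle point we write a barrier of 47.0 kcal/mol in electronic energy above the minimum at the reactant end of the path at B3LYP-D3(BJ)/def2-SVP in the gas phase. For the two ends of the path we write a reaction energy of -16.0 kcal/mol in electronic energy between the minima at the two ends of the path at B3LYP-D3(BJ)/def2-SVP in the gas phase.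

Now we turn to the next level on our board. The single points yield a barrier of 47.5 kcal/mol in electronic energy above the minimum at the reactant end of the path at B3LYP/def2-SVP//B3LYP-D3(BJ)/def2-SVP in the gas phase. Beside it we note a reaction energy of -15.8 kcal/mol in electronic energy between the minima at the two ends of the path at B3LYP/def2-SVP//B3LYP-D3(BJ)/def2-SVP in the gas phase. Setting the two barriers side by side, at B3LYP-D3(BJ)/def2-SVP, in electronic energy, the D3(BJ) dispersion term moves the barrier, counted from the minimum at the reactant end of the path, by 0.6 kcal/mol, which counts as about the same.

Then comes the remaining level, again as single points. What does it make of the same step? Here we find a barrier of 50.2 kcal/mol in electronic energy above the minimum at the reactant end of the path at ωB97M-V/def2-TZVP//B3LYP-D3(BJ)/def2-SVP in the gas phase. For the two minima the entry is a reaction energy of -13.7 kcal/mol in electronic energy between the minima at the two ends of the path at ωB97M-V/def2-TZVP//B3LYP-D3(BJ)/def2-SVP in the gas phase. And for the shift against the geometry's own level, going from B3LYP-D3(BJ)/def2-SVP to ωB97M-V/def2-TZVP//B3LYP-D3(BJ)/def2-SVP, in electronic energy in the gas phase, raises the barrier, counted from the minimum at the reactant end of the path, by 3.3 kcal/mol.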